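Study note on one step, as drawn: `c1(F)ccc([C@H](N2CCCCC2)c2[c:1]([O:8][CH2:6][CH:11]=[CH2:4])[cH:7][c:5]3[c:3](c2)CCCC3)cc1>>[C:1]1(=[O:8])C([C@H](c2ccc(F)cc2)N2CCCCC2)=C[C:3]2=[C:5](CCCC2)[C@@H:7]1[CH2:4][CH:11]=[CH2:6]`.

The forecaster pictured one concerted shift of the allyl group from O8 to the free ortho carbon C7. In kind, the step is a Claisen rearrangement of an allyl aryl ether.

Reading the drawing: O8 sits on C1 and carries the allyl chain C6, C11, C4. C7 is the ring carbon between C1 and C5, and it bears a hydrogen. The other neighbour of C1 bears the carbon with the fluorophenyl group and the piperidine nitrogen. C4-C7 forms and C6-O8 breaks, so the allyl chain is joined through C4 in the product. O8-C1 becomes a double bond, C11-C6 rises to a double bond, and C4-C11 falls to a single bond. In the ring of the product, C1-C7 and C7-C5 are single bonds and C5-C3 is a double bond.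

The forecaster reasoned that the main cost would be the ring giving up its benzene character, and that this would come on top of the normal cost of the shift. It expected the barrier to be clearly higher than for a simple aliphatic allyl vinyl ether. The forecaster judged that the substituents should cause only modest changes. The forecaster expected the alkyl groups of the fused ring to make the ring slightly more electron-rich, and it thought they would also get slightly in the way at C7. The amine-bearing substituent should push the allyloxy group toward C7, and that might lower the barrier slightly. The remote fluorophenyl and piperidine groups were thought to matter little.

The forecaster expected some dissociative character at the transition state, with bond breaking ahead of bond making. It expected C6-O8 to be clearly stretched there. The forecaster reasoned that the ring should resist disruption, and it expected a fairly late transition state. It expected C4-C7 to be longer than C6-O8.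

Now the calculation. A neural network potential named OrbMol v2 gave both energies and geometries. Numbers mean gas-phase electronic energy, measured from the minimum on the reactant side.

How high is the step? The calculation gives a 35.5 kcal/mol barrier. The blind forecast of 35.5 kcal/mol for the barrier is exactly the calculated value. The overall step comes with a reaction energy that comes to 5.8 kcal/mol from the first minimum to the last. The barrier belongs to one initial conformer.

On to the bonds. Wiberg bond orders were taken from GFN2-xTB. Around the oxygen and the allyl chain, the structure has an O8-C1 bond order of 1.39 in the transition state, a C11-C6 bond order of 1.45 and a C4-C11 bond order of 1.47. In the ring it has a C1-C7 bond order of 1.21, a C7-C5 bond order of 1.23 and a C5-C3 bond order of 1.53. The two bonds drawn as changing show a C4-C7 bond order of 0.36 and a C6-O8 bond order of 0.37.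

Bond lengths next. The breaking bond shows a C6-O8 distance of 1.43 Å at the path's reactant end and a C6-O8 distance of 2.00 Å in the transition state. The forecast of 2.15 Å for C6-O8 is 0.15 Å longer than the calculated value. The forming bond shows C4-C7 of length 1.56 Å at the product end of the path and a C4-C7 distance of 2.12 Å at the saddle point. The guess of 2.30 Å for C4-C7 is 0.18 Å longer than the calculated value. The potential aims to copy ωB97M-V in def2-TZVPD. The energy of the saddle point was lowered by three tenths of a kcal/mol, a shift fitted to DFT on steps of this kind.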